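What sits on and around the reacting atoms? Both members share one skeleton, drawn for the hydroxy member as `C=[C:1](C)[C:3](=O)/[C:4](O)=[CH:6]\N>>C=[C:1](C)[CH:6](N)[C:4](O)=[C:3]=O` and for the hydrogen member as `C=[C:1](C)[C:3](=O)/[CH:4]=[CH:6]\N>>C=[C:1](C)[C@H:6](N)[CH:4]=[C:3]=O`. C1 is the inner carbon of an isopropenyl group and is bonded to the carbonyl carbon C3. C3 is bonded to C4, C4 is double-bonded to C6, and C6 carries the amino group.

Which bonds must change? C3-C1 breaks and C1-C6 forms, so the isopropenyl group is found on the other end of the three-carbon unit in the product. In the drawn structures C3-C4 rises to a double bond and C4-C6 drops to a single bond, which leaves a ketene beside a carbon bearing the amino group. The four reacting atoms make up a ring of four at the saddle point.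

What is changed between the two members? Only the group on C4, hydroxy in one and hydrogen in the other. C4 neither gains nor gives up a neighbour; it stands between C3 and C6, next to both atoms that do.

What would one expect from the structures alone? The forecaster pictured the three-carbon unit at the saddle point as an allyl-like fragment bridged by the migrating group. It reasoned that a group on the middle carbon should have a small direct effect on the bridging bonds. The forecaster thought that the hydroxy group would disturb the push from the amino group toward the carbonyl group and so would raise the reactant somewhat. It also expected odd-electron or polar character at the saddle point to be stabilised by hydroxy better than by hydrogen. The forecaster judged that the extra space taken by the hydroxy group would count for little.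

How are the energies defined? Throughout, the level is B3LYP-D3/TZVP in the gas phase and the energies are given in electronic energy, unless something else is named; a barrier is counted from the reactant as the data set optimised it on its own. The energies are the RGD1 data set's own, at B3LYP-D3/TZVP; the set assigned each saddle point to its reaction with a trained classifier and reports no path followed from any of them at a DFT level; bond orders and charges are ours, at B3LYP-D3(BJ)/def2-SVP on the data set's geometries.

What does the change do to the barrier? The calculation gives this result: the barrier in electronic energy at B3LYP-D3/TZVP in the gas phase (above the reactant as the data set optimised it on its own) of the hydroxy member lies 3.2 kcal/mol below that of the hydrogen member. On which member it is: the blind forecast that the hydroxy member would have the lower barrier holds: the barrier in electronic energy at B3LYP-D3/TZVP in the gas phase (above the reactant as the data set optimised it on its own) for the hydroxy member, 67.1 kcal/mol, is lower than that for the hydrogen member, 70.3 kcal/mol. On the size of the gap: the blind forecast of 2.0 kcal/mol for the gap by which the hydroxy member would lie below the other, both barriers taken in electronic energy at B3LYP-D3/TZVP in the gas phase (above the reactant as the data set optimised it on its own), came out 1.2 kcal/mol too small, which counts as a hit.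

Where do the two products lie? According to the calculation, the reaction energy in electronic energy at B3LYP-D3/TZVP in the gas phase (between the molecules of the two sides, each as the data set optimised it on its own) for the hydrogen member, 24.1 kcal/mol, is lower than that for the hydroxy member, 26.2 kcal/mol, and the transition state is central in both members.

How long are the two changing bonds at each saddle point? For the breaking bond the calculation gives that C3-C1 at the transition state of the hydroxy member, 1.83 Å, is shorter than that bond at the transition state of the hydrogen member, 1.88 Å. For the forming bond, C1-C6 at the transition state of the hydroxy member, 1.92 Å, is shorter than that bond at the transition state of the hydrogen member, 1.99 Å. Within one member, C1-C6 at the transition state of the hydroxy member, 1.92 Å, is longer than C3-C1, 1.83 Å, and in the other C1-C6 at the transition state of the hydrogen member, 1.99 Å, is longer than C3-C1, 1.88 Å.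

What charge sits on the two neighbours of C4? Here bond orders are Wiberg bond orders in the IAO basis and charges are IAO charges, at B3LYP-D3(BJ)/def2-SVP on the data set's geometries. For C6 the calculation finds that the charge on C6 at the transition state of the hydrogen member, 0.10 e, is more positive than that at the transition state of the hydroxy member, 0.04 e. On the carbonyl carbon, the charge on C3 at the transition state of the hydroxy member, 0.31 e, is more negative than that at the transition state of the hydrogen member, 0.36 e.

Does the charge on C3 go along with the barrier here?

In this pair the lower barrier in electronic energy at B3LYP-D3/TZVP in the gas phase goes with the less positive charge on C3 at the transition state.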